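Look at the reactant `C[C:2](=O)[NH:4]C[C:5](N)=[O:1]` with me and read the groups off the drawing. C2 is the carbonyl carbon of an acetyl group, and it sits on the secondary amide nitrogen N4. A single methylene carbon joins N4 to C5. C5 is the carbonyl carbon of a primary amide, so it carries an amino group and the doubly bonded oxygen O1. Now look at the product `C[C:2](=O)[O:1][C@:5]1(N)C[NH:4]1`. What has moved? The acetyl group. The bond N4-C2 breaks, and C2-O1 forms, so that the acetyl group ends as an ester on O1. The bond N4-C5 forms, which closes a three-membered ring of N4, the methylene carbon and C5. The bond C5-O1 drops to a single bond. At the transition state the reacting atoms N4, C2, O1 and C5 make up a ring of four atoms.

What would you expect from the drawings alone? A forecaster who saw only the structures reasoned as follows. The forecaster judged the product costly in every respect, so it expected a barrier above that of an ordinary acyl transfer. The forecaster pictured O1 reaching for C2 as the opening motion, so that C2-O1 should change before N4-C2 lets go. The freed nitrogen would then collapse onto C5. The forecaster reasoned that so costly a product should give a late transition state. The forecaster thought of acyl transfer and ring closure as distinct motions, and it expected a path in two stages through the single saddle point.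

Now walk the path. Two conventions come before anything else: energies are given in electronic energy at B3LYP-D3(BJ)/def2-SVP in the gas phase, unless something else is named, and a barrier is counted from the minimum at the reactant end of the path; and by bond order is meant the Wiberg bond order in the IAO basis, by charge the IAO charge.

Where do the atoms stand at the start of the stretch? Keep your eye on the two contacts that are to become bonds and on the amide bond: at 1% of the stretch of the path in which the bonds change the electronic energy at B3LYP-D3(BJ)/def2-SVP in the gas phase is 13.4 kcal/mol above the minimum at the reactant end of the path, with N4-C5 at 2.40 Å (bond order 0.03), C2-O1 at 2.69 Å (0.02), N4-C2 at 1.41 Å (1.09).

How high is the top? At the saddle point the calculation gives a 79.3 kcal/mol barrier in electronic energy above the minimum at the reactant end of the path at B3LYP-D3(BJ)/def2-SVP in the gas phase. On the same geometries the second method yields a 79.1 kcal/mol barrier in electronic energy above the minimum at the reactant end of the path at ωB97M-V/def2-TZVP//B3LYP-D3(BJ)/def2-SVP in the gas phase. On the height, then, the blind forecast of 55.0 kcal/mol for the barrier in electronic energy above the minimum at the reactant end of the path at B3LYP-D3(BJ)/def2-SVP in the gas phase lies 24.3 kcal/mol under the calculated value.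

Where on the path does that top lie? The transition state lies at 64% of the stretch of the path in which the bonds change. As for its position, the blind forecast that the transition state would be late holds: judged by how far the bond changes have come, the transition state is late.

What of the sequence of the two bonds at C2? N4-C2 is half changed at 48% of the stretch of the path in which the bonds change, and C2-O1 is half changed at 55% of that stretch. The blind forecast that C2-O1 would change before N4-C2 along the path has the numbers leaning against it: they put N4-C2 ahead, though not by enough on every measure for a firm call.

And the ring bond? N4-C5 is half changed at 67% of the stretch of the path in which the bonds change, and N4-C2 is further along than N4-C5 at the transition state.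

Does the path pause anywhere between acyl transfer and ring closure? Regarding its shape, the blind forecast that the path would run in two stages does not hold: the path runs in one stage.

Finally, go to the product end and check the same three distances in the finished ring and ester: at 100% of the stretch of the path in which the bonds change the electronic energy at B3LYP-D3(BJ)/def2-SVP in the gas phase is 58.5 kcal/mol above the minimum at the reactant end of the path, with N4-C5 at 1.46 Å (bond order 0.93), C2-O1 at 1.39 Å (0.94), N4-C2 at 2.59 Å (0.02).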